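`CC(C)[C:1](C)=[C:6]=O.C1CC1[CH:4]=[O:2]`

Two new bonds have to be made: C1-C4 and C6-O2. Nothing else joins the atoms, but C1-C6 drops to a single bond and C4-O2 drops to a single bond. C1 and C6 belong to `CC(=C=O)C(C)C`, and C4 and O2 belong to `O=CC1CC1`. The product, `CC(C)[C@@]1(C)C(=O)O[C@H]1C1CC1`, holds a four-membered ring.

Before trusting any barrier for this step, a sceptic asks where the structures came from. The saddle point and the minima on both sides were optimised at B3LYP-D3(BJ)/def2-SVP, and every other level named below is a single point on those geometries. Three things then have to be known. How high is the barrier at the geometry's own level? What do the other levels give for this same saddle point? And how far does each of them stand from the geometry's own level?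

A number needs its terms, and here they are these: barriers are counted from the separated molecules; unless something else is named they are given in electronic energy, in the gas phase, at B3LYP-D3(BJ)/def2-SVP. The starting figure for the step is a barrier in electronic energy above the separated molecules at B3LYP-D3(BJ)/def2-SVP in the gas phase that comes to 22.0 kcal/mol. What comes of leaving the dispersion term off? One answer is a barrier in electronic energy above the separated molecules at B3LYP/6-31G(d)//B3LYP-D3(BJ)/def2-SVP in the gas phase that comes to 28.2 kcal/mol. A second answer is a barrier in electronic energy above the separated molecules at B3LYP/def2-SVP//B3LYP-D3(BJ)/def2-SVP in the gas phase that comes to 28.8 kcal/mol. And with another name on the level? Next comes a barrier in electronic energy above the separated molecules at PBE0-D3(BJ)/def2-SVP//B3LYP-D3(BJ)/def2-SVP in the gas phase that comes to 19.8 kcal/mol. With the basis set changed, there is a barrier in electronic energy above the separated molecules at PBE0-D3(BJ)/def2-TZVP//B3LYP-D3(BJ)/def2-SVP in the gas phase that comes to 21.6 kcal/mol. The last of the set is a barrier in electronic energy above the separated molecules at ωB97X-D/def2-SVP//B3LYP-D3(BJ)/def2-SVP in the gas phase that comes to 25.4 kcal/mol.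

The far side of the step deserves the same scrutiny. What separates the two sides of the reaction? The calculation opens with a reaction energy in electronic energy between the separate, relaxed molecules of the two sides at B3LYP-D3(BJ)/def2-SVP in the gas phase that comes to -31.4 kcal/mol. The two levels with the dispersion term left off bring a reaction energy in electronic energy between the separate, relaxed molecules of the two sides at B3LYP/6-31G(d)//B3LYP-D3(BJ)/def2-SVP in the gas phase that comes to -23.4 kcal/mol and a reaction energy in electronic energy between the separate, relaxed molecules of the two sides at B3LYP/def2-SVP//B3LYP-D3(BJ)/def2-SVP in the gas phase that comes to -23.4 kcal/mol. The next pair brings a reaction energy in electronic energy between the separate, relaxed molecules of the two sides at PBE0-D3(BJ)/def2-SVP//B3LYP-D3(BJ)/def2-SVP in the gas phase that comes to -39.5 kcal/mol and a reaction energy in electronic energy between the separate, relaxed molecules of the two sides at PBE0-D3(BJ)/def2-TZVP//B3LYP-D3(BJ)/def2-SVP in the gas phase that comes to -34.0 kcal/mol. The remaining level brings a reaction energy in electronic energy between the separate, relaxed molecules of the two sides at ωB97X-D/def2-SVP//B3LYP-D3(BJ)/def2-SVP in the gas phase that comes to -38.1 kcal/mol.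

Now the third question, taken level by level for the barrier. In electronic energy in the gas phase, the change from B3LYP-D3(BJ)/def2-SVP to B3LYP/6-31G(d)//B3LYP-D3(BJ)/def2-SVP raises the barrier, counted from the separated molecules, by 6.2 kcal/mol. What is the dispersion term worth on its own? Here the answer is a clause of its own: at B3LYP-D3(BJ)/def2-SVP, in electronic energy, the D3(BJ) dispersion term lowers the barrier, counted from the separated molecules, by 6.8 kcal/mol. And the next pair of levels? In electronic energy in the gas phase, the change from B3LYP-D3(BJ)/def2-SVP to PBE0-D3(BJ)/def2-SVP//B3LYP-D3(BJ)/def2-SVP lowers the barrier, counted from the separated molecules, by 2.2 kcal/mol. For the second of that pair, in electronic energy in the gas phase, the change from B3LYP-D3(BJ)/def2-SVP to PBE0-D3(BJ)/def2-TZVP//B3LYP-D3(BJ)/def2-SVP moves the barrier, counted from the separated molecules, by 0.4 kcal/mol, which counts as about the same. One level remains to be asked about. In electronic energy in the gas phase, the change from B3LYP-D3(BJ)/def2-SVP to ωB97X-D/def2-SVP//B3LYP-D3(BJ)/def2-SVP raises the barrier, counted from the separated molecules, by 3.4 kcal/mol.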